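Look at `COC[N:2]=[N+:7]=[N-:9].c1cc(C[C:8]#[CH:4])co1>>COC[n:2]1[n:7][n:9][cH:4][c:8]1Cc1ccoc1` and name the bonds that have to be made: N2-C8 and N9-C4. Which bonds have to be broken? None as drawn. The triple bond C8-C4 of the alkyne `C#CCc1ccoc1` ends up inside a ring, and N7-N9 passes from the chain of the azide `COCN=[N+]=[N-]` into that same ring.

Now read the atoms. N2 carries the methoxymethyl group, C8 carries the methylene link to the furan ring, and C4 carries its hydrogen. What do you get once both new bonds are closed? You get `COC[n:2]1[n:7][n:9][cH:4][c:8]1Cc1ccoc1`, with a new five-membered ring of three nitrogens and two carbons. N2 and C8 are neighbours in that ring. The step drawn here, read from left to right, is a 1,3-dipolar cycloaddition of an azide to an alkyne.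

Where do the geometries come from? The saddle point and the minima on both sides were optimised at B3LYP-D3(BJ)/def2-SVP, in gas phase. Every other level you meet today is a single point on those geometries. So what is open? How high is the barrier at each level? How wide is the gap between each of those levels and the geometry's own level, and which way does it point? And what becomes of the reaction energy?

One convention before the numbers: unless something else is named, an energy here is an electronic energy at B3LYP-D3(BJ)/def2-SVP in the gas phase and a barrier is counted from the separated molecules. Start with the geometry's own level, where the calculation finds a barrier that comes to 11.5 kcal/mol in electronic energy above the separated molecules at B3LYP-D3(BJ)/def2-SVP in the gas phase. What do the single points say? Next in line comes a barrier that comes to 20.3 kcal/mol in electronic energy above the separated molecules at B3LYP/def2-SVP//B3LYP-D3(BJ)/def2-SVP in the gas phase. Another level gives a barrier that comes to 15.4 kcal/mol in electronic energy above the separated molecules at M06-2X/6-31G(d)//B3LYP-D3(BJ)/def2-SVP in the gas phase. The last of them yields a barrier that comes to 17.1 kcal/mol in electronic energy above the separated molecules at ωB97X-D/6-311+G(d,p)//B3LYP-D3(BJ)/def2-SVP in the gas phase.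

Now turn to the two ends of the step. For the geometry's own level you have a reaction energy of -77.9 kcal/mol in electronic energy between the separate, relaxed molecules of the two sides at B3LYP-D3(BJ)/def2-SVP in the gas phase. In the same order as before, the next entry is a reaction energy of -69.8 kcal/mol in electronic energy between the separate, relaxed molecules of the two sides at B3LYP/def2-SVP//B3LYP-D3(BJ)/def2-SVP in the gas phase. Then you have a reaction energy of -82.6 kcal/mol in electronic energy between the separate, relaxed molecules of the two sides at M06-2X/6-31G(d)//B3LYP-D3(BJ)/def2-SVP in the gas phase. The last entry is a reaction energy of -78.8 kcal/mol in electronic energy between the separate, relaxed molecules of the two sides at ωB97X-D/6-311+G(d,p)//B3LYP-D3(BJ)/def2-SVP in the gas phase.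

Back to the saddle point, then, and to the gaps you asked about, taking the levels in the same order. In electronic energy in the gas phase, the change from B3LYP-D3(BJ)/def2-SVP to B3LYP/def2-SVP//B3LYP-D3(BJ)/def2-SVP raises the barrier, counted from the separated molecules, by 8.8 kcal/mol. Next, in electronic energy in the gas phase, the change from B3LYP-D3(BJ)/def2-SVP to M06-2X/6-31G(d)//B3LYP-D3(BJ)/def2-SVP raises the barrier, counted from the separated molecules, by 3.9 kcal/mol. Finally, in electronic energy in the gas phase, the change from B3LYP-D3(BJ)/def2-SVP to ωB97X-D/6-311+G(d,p)//B3LYP-D3(BJ)/def2-SVP raises the barrier, counted from the separated molecules, by 5.6 kcal/mol.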